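Read the groups off the drawing: `C[N:9]1[C:3](=[O:5])[C:10](=[O:8])[CH:4]=[C:1]1c1ccc(Cl)cc1>>C/[N:9]=[C:1](\c1ccc(Cl)cc1)[CH:4]=[C:10]=[O:8].[C-:3]#[O+:5]`.

As drawn, from left to right, this step is a loss of carbon monoxide from a pyrrole-2,3-dione to an imidoylketene.

What sits on the reacting atoms? Take the left side, a five-membered ring of N9, C3, C10, C4 and C1. N9 carries a methyl group and is bonded to C3 and C1 in the ring. C1 carries a para-chlorophenyl group. C4 carries one hydrogen, and a double bond joins it to C1. C3 and C10 are neighbours, and each is a carbonyl carbon: O5 is double-bonded to C3, O8 to C10. So C3 is the carbon of an amide group, with N9 on one side and C10 on the other, and C10 is a ketone carbon between C3 and C4.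

What do you find on the right side? Two molecules. One of them is carbon monoxide, made of C3 and O5 alone. Which bonds break? Two: N9-C3 and C3-C10, the two bonds that tie C3 into the ring. No bond forms between atoms that are unconnected on the left. The ring is gone, and the larger product is an open chain running N9, C1, C4, C10.

And the bonds that stay? N9-C1 rises to a double bond, and N9, still with its methyl group, is now an imine nitrogen. C4-C1 drops to a single bond. C10-C4 rises to a double bond, and C10, still bonded to O8, is now the middle carbon of the ketene. C3-O5 rises to a triple bond, drawn with a formal negative charge on C3 and a formal positive charge on O5.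

B3LYP-D3(BJ)/def2-SVP for energies, geometries and harmonic frequencies alike, an ideal gas at 298.15 K and 1 atm; in this class one molecule passes through the saddle point, and barriers count from the reactant at its lowest located minimum.

The Gibbs free energy of activation is the electronic barrier plus the changes in zero-point energy and thermal enthalpy, plus the entropy term, which is minus the temperature times the change in entropy.

This reaction's barrier: 45.3 kcal/mol in electronic energy, 40.5 kcal/mol in free energy; the correction is -4.8 kcal/mol.

One molecule keeps its translation and nearly all its rotation: the entropy term alone comes to -2.0 kcal/mol.

176 reactions counted for the class: a median correction of -4.8 kcal/mol, four in five between -5.5 kcal/mol and -4.2 kcal/mol; here it lies inside that range.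

Among these reactions a correction of -4.8 kcal/mol brought the electronic barrier to the one in free energy, within a margin of 0.7 kcal/mol, in at least four cases in five.

45.3 kcal/mol less 4.8 kcal/mol leaves 40.5 kcal/mol; computed: 40.5 kcal/mol; the gap, 0.0 kcal/mol, lies inside the margin.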